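`C[N:5]=[N+:9]=[N-:7].Fc1cc(F)cc([C:4]#[CH:6])c1`

Let us start with the drawing, and I want you to keep your pencil on the atoms that react. In the azide, a methyl group sits on N5; next to it stands N9, the central nitrogen, with the formal plus charge, and beyond that comes N7, the terminal nitrogen, with the formal minus charge. N7 carries no group at all. In the alkyne, the two carbons of the triple bond are C4 and C6. C4 carries the phenyl ring with its two fluorine atoms, both meta to the alkyne, and C6 carries a hydrogen. Here is the reaction as drawn: `C[N:5]=[N+:9]=[N-:7].Fc1cc(F)cc([C:4]#[CH:6])c1>>C[n:5]1[n:9][n:7][c:4](-c2cc(F)cc(F)c2)[cH:6]1`.

The step drawn here, read from left to right, is a 1,3-dipolar cycloaddition of an azide to an alkyne.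

Now compare the two sides, atom by atom. You find two new bonds, N5-C6 and N7-C4. N5, N9, N7, C4 and C6 make up the ring in the drawn product. Read round that ring and you see the methyl group still on N5, next to C6 with its hydrogen, and the fluorinated phenyl ring still on C4, next to N7. N9 carries no substituent on either side of the arrow.

You need two conventions from here on. What follows is electronic energy at B3LYP-D3(BJ)/def2-SVP in the gas phase wherever nothing else is named, with each barrier counted from the complex of the two partners. Bond orders are Wiberg bond orders in the IAO basis and charges are IAO charges.

Put your eye on N5-C6 and N7-C4 as we walk along the path: 26% into the stretch of the path in which the bonds change, the electronic energy at B3LYP-D3(BJ)/def2-SVP in the gas phase stands at 19.4 kcal/mol above the complex of the two partners; N5-C6 is 2.18 Å long (bond order 0.25), N7-C4 is 2.32 Å long (0.22).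

Where does the transition state lie? The transition state comes at 29% of the stretch of the path in which the bonds change.

And how far have the two forming bonds come there? The two forming bonds have made 21% of their change in bond order at the transition state, on average: by that measure (under 40% early, over 60% late) it is early; where it lies on the way, in per cent of the stretch, is another measure.

How high is that transition state? The calculation finds a barrier in electronic energy above the complex of the two partners at B3LYP-D3(BJ)/def2-SVP in the gas phase that comes to 19.6 kcal/mol. Beside it stands a barrier in electronic energy above the complex of the two partners at ωB97M-V/def2-TZVP//B3LYP-D3(BJ)/def2-SVP in the gas phase that comes to 23.4 kcal/mol. The path has a single stage.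

Now look again at N5-C6 and N7-C4, and keep reading the same two distances: 49% into the stretch of the path in which the bonds change, the electronic energy at B3LYP-D3(BJ)/def2-SVP in the gas phase stands at 12.8 kcal/mol above the complex of the two partners; N5-C6 is 1.92 Å long (bond order 0.59), N7-C4 is 2.04 Å long (0.54).

The point at 49% of that stretch is not the path's end: its energy stands 84.6 kcal/mol above the minimum at the product end of the path. The step has a reaction energy of -71.8 kcal/mol in electronic energy between the minima at the two ends of the path at B3LYP-D3(BJ)/def2-SVP in the gas phase.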